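Which groups sit on the reacting atoms? The labelled step is `[CH2:9]=[S+:8][O-:4].C/[CH:6]=[CH:3]\c1cccnc1>>C[C@H:6]1[O:4][S:8][CH2:9][C@H:3]1c1cccnc1`. In `[CH2:9]=[S+:8][O-:4]` the carbon C9 is a bare methylene end, S8 stands in the middle with a formal positive charge, and O4 at the far end carries a formal negative charge. In `C/[CH:6]=[CH:3]\c1cccnc1` the double bond C3-C6 has a pyridine ring on C3 and a methyl group on C6, and the two groups are drawn cis.

Which bonds must change? Two bonds form: C9-C3 and O4-C6. C9-S8 drops to a single bond, and C3-C6 drops to a single bond. The product `C[C@H:6]1[O:4][S:8][CH2:9][C@H:3]1c1cccnc1` has a five-membered ring of C3, C6, O4, S8 and C9, with the pyridine ring still on C3 and the methyl group still on C6.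

The step drawn here, read from left to right, is a 1,3-dipolar cycloaddition of a sulfine (a thiocarbonyl oxide) to an alkene.

How hard should the climb be? The forecaster reasoned that the sulfine would be a reactive partner because its carbon-sulfur and sulfur-oxygen pi bonds would be weak. It reasoned that the cis methyl group would have to bend out of plane beside the incoming oxygen. It thought that this bending would raise the barrier. The forecaster thought that lost conjugation between the alkene and the pyridine ring would raise it further.

What should the product be worth? The forecaster reasoned that exchanging two weak pi bonds for two new single bonds would pay strongly. It expected the weak sulfur-oxygen single bond of the product to give some of that back. The forecaster thought that the new ring with its large sulfur atom would cost energy as well. Lost conjugation and the cis pair of substituents should cost more.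

How high is the barrier in the calculation? Energies are given in electronic energy at ωB97M-V/def2-TZVP//B3LYP-D3(BJ)/def2-SVP in the gas phase, unless something else is named, and a barrier is counted from the separated molecules. At the saddle point the reacting atoms form a ring of five atoms, and the shape is endo. The calculation gives a barrier of 19.9 kcal/mol in electronic energy above the separated molecules at ωB97M-V/def2-TZVP//B3LYP-D3(BJ)/def2-SVP in the gas phase. On the height of this saddle point, the blind forecast of 16.0 kcal/mol for the barrier in electronic energy above the separated molecules at ωB97M-V/def2-TZVP//B3LYP-D3(BJ)/def2-SVP in the gas phase lies 3.9 kcal/mol under the calculated value.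

What happens to that height on other levels? Keeping the structures of the saddle point and of the minima on both sides as B3LYP-D3(BJ)/def2-SVP gave them, the barrier in electronic energy above the separated molecules in the gas phase is 8.9 kcal/mol at B3LYP-D3(BJ)/def2-SVP, 17.0 kcal/mol at B3LYP-D3(BJ)/def2-TZVP, 19.8 kcal/mol at M06-2X/def2-TZVP and 19.9 kcal/mol at ωB97M-V/def2-TZVP. Keeping the functional, set against B3LYP-D3(BJ)/def2-SVP, B3LYP-D3(BJ)/def2-TZVP//B3LYP-D3(BJ)/def2-SVP raises the barrier, counted from the separated molecules, by 8.1 kcal/mol, both in electronic energy in the gas phase. Changing the functional too, set against B3LYP-D3(BJ)/def2-SVP, M06-2X/def2-TZVP//B3LYP-D3(BJ)/def2-SVP raises the barrier, counted from the separated molecules, by 10.8 kcal/mol, both in electronic energy in the gas phase.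

What does a surrounding solvent model do to the barrier? Going from the gas phase to a conductor-like polarizable continuum model of acetonitrile at B3LYP-D3(BJ)/def2-SVP, in electronic energy, raises the barrier, counted from the separated molecules, by 1.8 kcal/mol. Next, going from the gas phase to the SMD (solvation model based on density) continuum model of acetonitrile at B3LYP-D3(BJ)/def2-SVP, in electronic energy, raises the barrier, counted from the separated molecules, by 1.2 kcal/mol.

Then, going from the gas phase to a conductor-like polarizable continuum model of toluene at B3LYP-D3(BJ)/def2-SVP, in electronic energy, moves the barrier, counted from the separated molecules, by 1.0 kcal/mol, which counts as about the same. Finally, going from the gas phase to the SMD (solvation model based on density) continuum model of toluene at B3LYP-D3(BJ)/def2-SVP, in electronic energy, moves the barrier, counted from the separated molecules, by 0.9 kcal/mol, which counts as about the same.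

Where does the step lead? The step has a reaction energy of -30.0 kcal/mol in electronic energy between the minima at the two ends of the path at ωB97M-V/def2-TZVP//B3LYP-D3(BJ)/def2-SVP in the gas phase. The calculation adds a reaction energy of -35.0 kcal/mol in electronic energy between the minima at the two ends of the path at B3LYP-D3(BJ)/def2-SVP in the gas phase. Beside these stands a reaction energy of -38.6 kcal/mol in electronic energy between the separate, relaxed molecules of the two sides at ωB97M-V/def2-TZVP//B3LYP-D3(BJ)/def2-SVP in the gas phase. The blind forecast of -26.0 kcal/mol for the reaction energy in electronic energy between the separate, relaxed molecules of the two sides at ωB97M-V/def2-TZVP//B3LYP-D3(BJ)/def2-SVP in the gas phase lies 12.6 kcal/mol over the calculated value.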